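Bonds to make and break, read from `COC[C@H:9](C)/[CH:2]=[CH:8]\[CH:5]=[CH2:3]>>COC/[C:9](C)=[CH:2]\[CH:8]=[CH:5]/[CH3:3]`: H9-C3 forms and H9-C9 breaks. The step drawn here, read from left to right, is a [1,5]-sigmatropic hydrogen shift.

The molecule on the left, `[CH2:3]=[CH:5]/[CH:8]=[CH:2]\[C@@H:9](C)COC`, is an open chain with a conjugated diene at its end. The diene runs through four carbons, C2, C8, C5 and C3, with double bonds between C2 and C8 and between C5 and C3, and a single bond between C8 and C5. C3 is the open end of the chain, a terminal methylene carbon carrying two hydrogens and nothing else. C2 is joined to C9, a saturated carbon and a stereocentre. C9 carries four different things: H9, a methyl group, a methoxymethyl group and the diene chain through C2. The double bond between C2 and C8 is drawn cis, with C9 and C5 on the same side of it. The ether oxygen stands one carbon away from C9 and takes part in no bond that changes. Neither side of the arrow has a ring or a charge.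

H9 starts on C9 and ends on C3. Four carbon-carbon bonds change order in the same step: C9-C2 rises to a double bond, C8-C5 rises to a double bond, C2-C8 drops to a single bond and C5-C3 drops to a single bond. The product, `[CH3:3]/[CH:5]=[CH:8]\[CH:2]=[C:9](\C)COC`, is again a conjugated diene. C9 now bears no hydrogen and is no longer a stereocentre: its methyl and methoxymethyl groups stand on a double-bond carbon, with the methoxymethyl group cis to C8. C3 is now a methyl group on C5, and the double bond between C8 and C5 is drawn cis.

Counted from the reactant at its lowest located minimum: electronic energies, gas phase, geometries from B3LYP-D3(BJ)/def2-SVP throughout. This step's barrier is 34.3 kcal/mol at B3LYP-D3(BJ)/def2-SVP and 36.2 kcal/mol at B3LYP-D3(BJ)/def2-TZVP: it moves by +1.9 kcal/mol. For that change the class's median is +1.4 kcal/mol over 502 steps computed alike; eight of ten lie between +0.7 kcal/mol and +1.9 kcal/mol; this step lies at the upper edge of that span. What to allow for on a next step of this class computed alike: 0.7 kcal/mol around the barrier at B3LYP-D3(BJ)/def2-SVP with the class's median added, as in eight of ten or more of these steps. For this step too the sum came within the allowance: 35.7 kcal/mol, 0.5 kcal/mol from its barrier at B3LYP-D3(BJ)/def2-TZVP.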